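What can I read off this step from its structures, and what should I allow for on the barrier of the next step of its class?

Take the reaction as drawn: `O=C(C(F)(F)F)[C:12]1=[CH:8][CH2:4][CH2:7][CH:13]=[CH:2]1.[CH2:9]=[CH2:6]>>O=C(C(F)(F)F)[c:12]1[cH:8][cH:4][cH:7][cH:13][cH:2]1.[CH3:9][CH3:6]`.

As drawn, from left to right, this step is a transfer of two hydrogens from a dihydroarene to an alkene, drawn as one step.

Look at the six-membered ring of the first molecule. C4 and C7 are its two neighbouring saturated carbons, joined to each other by a single bond. Each carries two hydrogens, and one from each, here called H4 on C4 and H7 on C7, leaves the ring. The other ring neighbour of C4 is C8, and that of C7 is C13. C8 is doubly bonded to C12, C13 is doubly bonded to C2, and a single bond joins C12 to C2. C12 bears the only substituent of the ring, a trifluoroacetyl group: a ketone carbonyl with a trifluoromethyl group on it. C12 lies two ring bonds from C4 and three from C7, so the two carbons that give up hydrogen are different as drawn. The second molecule is ethene, with C9 and C6 doubly bonded, two hydrogens on each and no substituent.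

Two bonds form, H4-C9 and H7-C6, and two break, C4-H4 and C7-H7. C9-C6 drops to a single bond. In the ring, C4-C7, C4-C8 and C7-C13 gain double-bond character, while C12-C8 and C13-C2, drawn double in the reactant, become bonds of a benzene ring. That new ring keeps the trifluoroacetyl group on C12, and the other product is ethane, with three hydrogens on each of C9 and C6.

Geometries from B3LYP-D3(BJ)/def2-SVP; on them electronic energies in the gas phase, barriers from the separated molecules.

Between B3LYP/def2-SVP and B3LYP-D3(BJ)/def2-SVP this step's barrier moves by -5.1 kcal/mol: from 26.9 kcal/mol to 21.8 kcal/mol.

Among the 32 steps of its class computed alike the median move is -8.2 kcal/mol; between -10.6 kcal/mol and -5.3 kcal/mol lie eight of ten: this step lies over the upper end of that span.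

The barrier at B3LYP/def2-SVP with the class's median added came within 2.9 kcal/mol of the barrier at B3LYP-D3(BJ)/def2-SVP in eight of ten or more of these steps: allow for as much on a next step of the class.

For this step the sum did not come within the allowance: 18.7 kcal/mol, 3.1 kcal/mol from its barrier at B3LYP-D3(BJ)/def2-SVP; without the median added the miss is 5.1 kcal/mol; this step is itself among the 32 steps counted. This step's barrier is better taken from ωB97M-V/def2-TZVP, which on the same geometries gives 33.2 kcal/mol.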